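The first thought on seeing these structures would be of one five-membered ring and the cost of opening it. The drawing is this: `C[n:1]1[n:9][n:4][c:6](-c2ccc(-c3ccccn3)o2)[n:8]1>>C[N-:1][N+:8]#[C:6]c1ccc(-c2ccccn2)o1.[N:9]#[N:4]`. As drawn, from left to right, this step is a loss of dinitrogen from a 2,5-disubstituted tetrazole to a nitrile imine. What can be read off it? The ring holds four nitrogens and one carbon. N1 bears the methyl group, and C6 bears a furan ring that carries a pyridine ring. Two bonds break as drawn, C6-N4 and N1-N9. N9 and N4 leave as dinitrogen, and N1, N8 and C6 stay joined in an open chain.

The forecaster reasoned that the price of the step lay in stretching two strong bonds at once. It reasoned that the payoff of the new nitrogen triple bond would come mostly past the transition state. The aryl group on C6 was thought to ease the developing dipolar fragment somewhat. The forecaster inferred a barrier from this balance of cost and payoff. The forecaster mistook C6-N4 for the weaker bond, though an N-N bond is normally weaker than a comparable C-N bond, and expected C6-N4 to be the longer of the two, with help from conjugation into the aryl group and from the incipient triple bond to N8. Both bonds would be stretched and unbroken at the saddle point, and the dinitrogen would be incomplete, so the forecaster pictured a central transition state.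

What has to be known next? The shape of the path comes before any height: the path has a single stage. What follows is free energy (harmonic, 1 M) at PBE0-D3(BJ)/def2-TZVP on geometries from B3LYP-D3(BJ)/def2-SVP in the gas phase wherever nothing else is named, with each barrier counted from the minimum at the reactant end of the path. How high is the climb? The calculation arrives at a barrier in free energy (harmonic, 1 M) above the minimum at the reactant end of the path at PBE0-D3(BJ)/def2-TZVP//B3LYP-D3(BJ)/def2-SVP in the gas phase that comes to 45.1 kcal/mol. The blind forecast of 40.0 kcal/mol for the barrier in free energy (harmonic, 1 M) above the minimum at the reactant end of the path at PBE0-D3(BJ)/def2-TZVP//B3LYP-D3(BJ)/def2-SVP in the gas phase was 5.1 kcal/mol too low. And the far end of the path? Next comes an 18.3 kcal/mol reaction energy in free energy (harmonic, 1 M) between the minima at the two ends of the path at PBE0-D3(BJ)/def2-TZVP//B3LYP-D3(BJ)/def2-SVP in the gas phase.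

Then the geometry: how far apart have the breaking partners moved? The optimised structures give a C6-N4 distance of 1.36 Å at the reactant end of the path and a C6-N4 distance of 1.81 Å at the transition state. The forecast of 2.10 Å for C6-N4 was 0.29 Å too long. The other bond needs the same check, and the calculation has an N1-N9 distance of 1.33 Å at the reactant end of the path and an N1-N9 distance of 2.11 Å at the transition state. The forecast of 1.95 Å for N1-N9 was 0.16 Å too short. The guess that C6-N4 would be the longer of the two at the transition state does not hold.

Lengths alone leave open how much bonding survives. Bond orders are Wiberg bond orders in the IAO basis and charges are IAO charges, at B3LYP-D3(BJ)/def2-SVP. What remains of the breaking bonds at the saddle point? The bond order of C6-N4 at the transition state, 0.53, is larger than that of N1-N9, 0.36. And the bonds that gain order? The computed structure has an N9-N4 bond order of 2.49 at the transition state, with a C6-N8 bond order of 1.81 and an N8-N1 bond order of 1.43. Where has the charge moved on the nitrogen that keeps the methyl group? N1 carries a charge of 0.15 e on N1 at the reactant end of the path and a charge of -0.15 e on N1 at the transition state. And the carbon? C6 has a charge of 0.16 e on C6 at the reactant end of the path and a charge of 0.08 e on C6 at the transition state. How far has the whole change come? C6-N4 has covered 60% of the way to its product bond order, and N1-N9 has covered 72% of the way to its product bond order. The two breaking bonds have made 66% of their change in bond order on average. The two breaking bonds also show a synchronicity of 0.91 at the transition state. The blind forecast that the transition state would be central does not hold: the transition state is late. For steps of this kind the more reliable ωB97M-V/def2-TZVP puts the reaction energy about 5 kcal/mol lower than PBE0-D3(BJ)/def2-TZVP does, which would make it about +13 kcal/mol in free energy for this step.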